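`C/[N:9]=[C:7](C)/[C:6](N)=[CH:1]/C`

Question: what does replacing the hydrogen on C6 by an amino group do to the barrier of this four-membered ring closure?

Start from the structures as drawn. The amino member reacts as `C/[N:9]=[C:7](C)/[C:6](N)=[CH:1]/C>>C[N:9]1[CH:1](C)[C:6](N)=[C:7]1C`, the hydrogen member as `C/[N:9]=[C:7](C)/[CH:6]=[CH:1]/C>>C[N:9]1[C:7](C)=[CH:6][CH:1]1C`. In each open chain C1 carries a methyl group and a hydrogen, C7 a methyl group, and N9 a methyl group. C1-N9 forms and closes a ring of four atoms: C1, C6, C7 and N9. C6-C1 drops to a single bond, and C7-N9 drops to a single bond. The link between C6 and C7, drawn single in the chain, is drawn double in the ring. The varied group sits on C6. C6 takes no part in the new bond itself, but it is joined directly to C1, one end of that bond.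

From the structures alone, the forecaster reasoned that the amino lone pair would feed into the chain's double bonds and stabilise the open reactant. It expected the twisting of C1 and N9 on closure to give up that stabilisation on the way to the transition state. It also thought that the amino group would push electron density onto C1, which should not help an approach to a nitrogen with its own lone pair. The barrier of the amino member, the forecaster concluded, should stand above that of the hydrogen member.

Now the energies, for which one convention applies: energies are given in electronic energy at ωB97M-V/def2-TZVP//B3LYP-D3(BJ)/def2-SVP in the gas phase, unless something else is named, and a barrier is counted from the minimum at the reactant end of the path. For the two climbs the calculation gives a plain answer: the barrier in electronic energy above the minimum at the reactant end of the path at ωB97M-V/def2-TZVP//B3LYP-D3(BJ)/def2-SVP in the gas phase of the amino member and that of the hydrogen member lie 0.4 kcal/mol apart, which counts as about the same. On the two barriers: the blind forecast that the hydrogen member would have the lower barrier does not hold: the barrier in electronic energy above the minimum at the reactant end of the path at ωB97M-V/def2-TZVP//B3LYP-D3(BJ)/def2-SVP in the gas phase for the hydrogen member, 43.1 kcal/mol, and that for the amino member, 42.7 kcal/mol, are about the same.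

Next, the transition states. A word on terms: by bond order is meant the Wiberg bond order in the IAO basis, at B3LYP-D3(BJ)/def2-SVP. C1-N9 is the bond to ask about, and the calculation finds that the two members are about the same in the C1-N9 distance and the share of its change in bond order that C1-N9 has made, all at the transition state. As for the place on the path, the transition state is central in both members.

The geometry's own level can be set beside this. There the calculation gives a barrier for the amino member of 41.5 kcal/mol in electronic energy above the minimum at the reactant end of the path at B3LYP-D3(BJ)/def2-SVP in the gas phase. It gives a barrier for the hydrogen member of 42.8 kcal/mol in electronic energy above the minimum at the reactant end of the path at B3LYP-D3(BJ)/def2-SVP in the gas phase.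

What remains is where each step ends, and according to the calculation the reaction energy in electronic energy between the minima at the two ends of the path at ωB97M-V/def2-TZVP//B3LYP-D3(BJ)/def2-SVP in the gas phase for the hydrogen member, 13.1 kcal/mol, is higher than that for the amino member, 11.4 kcal/mol.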